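`O=C1NC[CH2:3][CH2:6][NH:9]1`

Bonds to sort out: C6-C3 breaks, C6-H6 breaks, C3-H6 forms. That is the whole ledger of made and broken bonds. I write the step down: `O=C1NC[CH2:3][CH2:6][NH:9]1>>O=C(NC[CH3:3])[NH+:9]=[CH-:6]`.

I start from `O=C1NC[CH2:3][CH2:6][NH:9]1`. It is a six-membered ring: a carbonyl carbon flanked by two nitrogens, and a chain of three methylene groups joining them. C6 is the methylene carbon attached to N9. C3 is its neighbour, the middle carbon of the chain. H6 sits on C6.

Now I move the atoms. H6 leaves C6 and ends on C3, the adjacent carbon. The bond between those two carbons, C6-C3, breaks in the same step. The drawn ring is then open. C3, now carrying the former H6, becomes the methyl end of an ethyl group on the other nitrogen. C6 stays on N9 with one hydrogen. In the product `[CH-:6]=[NH+:9]C(=O)NC[CH3:3]` it is drawn with a negative formal charge, and N9 with a positive one. N9-C6 rises to a double bond as drawn.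

What does the saddle point look like? C3, H6 and C6 form a three-membered ring of reacting atoms there. N9-C6 lies outside that ring.

The saddle point and the minima on both sides were optimised at B3LYP-D3(BJ)/def2-SVP. The other levels are single points on those geometries.

My questions. How high is the barrier? How far does the number differ from one level to the other?

I fix the convention: energies are given in electronic energy at B3LYP-D3(BJ)/def2-SVP in the gas phase, unless something else is named, and a barrier is counted from the minimum at the reactant end of the path.

Shifts come before absolute values. I take the levels one by one. Set against B3LYP-D3(BJ)/def2-SVP, M06-2X/def2-TZVP//B3LYP-D3(BJ)/def2-SVP raises the barrier, counted from the minimum at the reactant end of the path, by 3.2 kcal/mol, both in electronic energy in the gas phase. Next level: set against B3LYP-D3(BJ)/def2-SVP, ωB97M-V/def2-TZVP//B3LYP-D3(BJ)/def2-SVP raises the barrier, counted from the minimum at the reactant end of the path, by 2.6 kcal/mol, both in electronic energy in the gas phase.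

Now the barriers themselves, in the same order of levels. In the calculation, the barrier in electronic energy above the minimum at the reactant end of the path in the gas phase, always with the saddle point and the minima on both sides as optimised at B3LYP-D3(BJ)/def2-SVP, comes to 86.0 kcal/mol at B3LYP-D3(BJ)/def2-SVP, 89.1 kcal/mol at M06-2X/def2-TZVP and 88.6 kcal/mol at ωB97M-V/def2-TZVP.

Then the energy between the two ends of the path. What does the opened product cost? At the geometry's own level I have a 65.0 kcal/mol reaction energy in electronic energy between the minima at the two ends of the path at B3LYP-D3(BJ)/def2-SVP in the gas phase. The second entry is a 64.3 kcal/mol reaction energy in electronic energy between the minima at the two ends of the path at M06-2X/def2-TZVP//B3LYP-D3(BJ)/def2-SVP in the gas phase. The third is a 63.4 kcal/mol reaction energy in electronic energy between the minima at the two ends of the path at ωB97M-V/def2-TZVP//B3LYP-D3(BJ)/def2-SVP in the gas phase.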